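`C[C:5]#[N+:1][CH2-:4].C[C:3](CC#N)=[CH2:8]>>C[C:5]1=[N:1][CH2:4][C@@:3](C)(CC#N)[CH2:8]1`

`C[C:5]#[N+:1][CH2-:4].COC(=O)C[C:3](C)=[CH2:8]>>COC(=O)C[C@@:3]1(C)[CH2:4][N:1]=[C:5](C)[CH2:8]1`

The two reactions shown share their class: either one, taken from left to right as drawn, is a 1,3-dipolar cycloaddition of a nitrile ylide to an alkene.

What stays the same in both reactions is the ylide on the left-hand side: a methyl on C5, then N1, then the methylene end C4, with the plus charge on N1 and the minus charge on C4. The other molecule on the left, in the cyanomethyl member and the (methoxycarbonyl)methyl member alike, is an alkene, with the bare methylene end C8 double-bonded to C3 and a methyl on C3. On the right-hand side of each reaction stands one molecule, a five-membered ring with one nitrogen and no formal charges. Going round that ring in the drawing, the atoms run C5, N1, C4, C3, C8. Two bonds are new, in both members: C5-C8 forms and C4-C3 forms. C8-C3 drops to a single bond, and the carbon-nitrogen triple bond of the ylide is gone, with a carbon-nitrogen double bond in the ring in its place. One group is changed. The cyanomethyl member has a cyanomethyl group on C3, and the (methoxycarbonyl)methyl member has a (methoxycarbonyl)methyl group on that atom. On both sides the group sits right on C3, an atom whose bonds change: its methylene is joined to C3, and the cyano group or the ester group hangs on that methylene.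

Lower means further towards the negative; at 1.0 kcal/mol or less apart, two reaction energies are too close to call; right-hand side less left-hand side, taken between the separate, relaxed molecules of the two sides: that is either member's reaction energy; the four numbers rest on the structures optimised in the gas phase; neither the kind of energy nor the level changes: each number is an electronic reaction energy at B3LYP-D3(BJ)/def2-SVP.

The cyanomethyl member's reaction energy in the gas phase amounts to -71.8 kcal/mol, the (methoxycarbonyl)methyl member's to -73.6 kcal/mol: the (methoxycarbonyl)methyl member is lower in reaction energy by 1.8 kcal/mol.

In a conductor-like polarizable continuum model of toluene, -71.8 kcal/mol is computed as the reaction energy of the cyanomethyl member, -73.3 kcal/mol as that of the (methoxycarbonyl)methyl member, so that the (methoxycarbonyl)methyl member lies 1.5 kcal/mol lower.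

Subtracting the cyanomethyl member's reaction energy from the (methoxycarbonyl)methyl member's gives the energy of a formal exchange: the (methoxycarbonyl)methyl member's reaction forwards, the cyanomethyl member's backwards.

On going from the gas phase to the conductor-like model of toluene the reaction energy of the cyanomethyl member shifts by 0.0 kcal/mol, the one of the (methoxycarbonyl)methyl member by +0.3 kcal/mol; the difference reads -1.8 kcal/mol in the gas phase and -1.5 kcal/mol in the conductor-like model of toluene and so changes by 0.3 kcal/mol.

From 315 reactions of this class 328 pairs were formed and counted: 0.2 kcal/mol is the median size of a difference's change, 0.3 kcal/mol that of a reaction energy's shift; in eight pairs out of ten the change is 0.3 kcal/mol or less; 225 pairs can be ranked in the gas phase, and in the conductor-like model of toluene the ranking is unchanged in 220, reversed in none and lost, as too close, in 5; this pair is one of the pairs counted for the class.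

For one more pair from the class, estimate the difference in the conductor-like model of toluene by the one in the gas phase; eight times out of ten the two lie within 0.3 kcal/mol; the lower member stays the lower in 220 of 225 pairs that can be ranked; single reaction energies are shifted more, but less than twice as much: 0.3 kcal/mol against 0.2 kcal/mol in the median; the counts compare one setting with the other and give no verdict on the continuum model.

Held against that rule, this pair's difference changes by 0.3 kcal/mol, within the rule's 0.3 kcal/mol; and the (methoxycarbonyl)methyl member keeps the lower reaction energy from the gas phase to the conductor-like model of toluene.

How often such an estimate holds was counted on some computed cases of the class; for further cases it may hold less often.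

The gas-phase reaction energies are better taken from ωB97M-V/def2-TZVP, which on the same geometries gives -78.8 kcal/mol for the cyanomethyl member and -79.8 kcal/mol for the (methoxycarbonyl)methyl member.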